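`c1ccc([N-:1][N+:2]#[CH:3])cc1.C[CH:8]=[O:9]`

Reacting atoms and what sits on them: a phenyl ring on N1, one hydrogen on C3, a methyl group and one hydrogen on C8, and nothing beyond the double bond on O9. As drawn: `c1ccc([N-:1][N+:2]#[CH:3])cc1.C[CH:8]=[O:9]>>C[C@@H:8]1[N:1](c2ccccc2)[N:2]=[CH:3][O:9]1`. As drawn, from left to right, this step is a 1,3-dipolar cycloaddition of a nitrile imine to a carbonyl group.

On the left stand two molecules. `[CH:3]#[N+:2][N-:1]c1ccccc1` is the nitrile imine, an open chain of N1, N2 and C3 with a formal negative charge on N1, a formal positive charge on N2 and a triple bond between N2 and C3. `C[CH:8]=[O:9]` is the aldehyde, with C8 double-bonded to O9. On the right stands one molecule, `C[C@H:8]1[O:9][CH:3]=[N:2][N:1]1c1ccccc1`, a ring of five atoms running C8, N1, N2, C3, O9 and back to C8. The new bonds are C3-O9 and N1-C8. No pair of atoms bonded on the left is apart on the right. C3-N2 is triple on the left and double on the right, and O9-C8 drops to a single bond. The product carries no formal charges. C8 is a stereocentre, drawn with one configuration, and holds four different partners: the methyl group, a hydrogen, N1 and O9.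

The geometries come from B3LYP-D3(BJ)/def2-SVP and stay the same at both levels; the energies are electronic, in the gas phase; by reaction energy is meant the difference between the separate, relaxed molecules of the two sides. The reaction energy of this step is -51.7 kcal/mol at B3LYP-D3(BJ)/def2-SVP, -45.6 kcal/mol at B3LYP-D3(BJ)/def2-TZVP; that is a shift of +6.1 kcal/mol. In this class, with 67 steps counted, the same change of level shifts the reaction energy by +6.4 kcal/mol in the median, by +5.2 kcal/mol to +7.9 kcal/mol in eight of ten; this step, one of those counted, lies inside that span. As to a further step of the class, add 6.4 kcal/mol to the value at B3LYP-D3(BJ)/def2-SVP, and the result estimates its reaction energy at B3LYP-D3(BJ)/def2-TZVP, allowing 1.5 kcal/mol, as far as that span reaches from the median; the margin tells how well the one level can stand in for the other in this class, not how accurate either is. This step by the rule: -51.7 kcal/mol plus 6.4 kcal/mol comes to -45.3 kcal/mol, where B3LYP-D3(BJ)/def2-TZVP gives -45.6 kcal/mol; the difference, 0.3 kcal/mol, is inside the margin. On the same geometries the more reliable ωB97M-V/def2-TZVP gives this step a reaction energy of -57.0 kcal/mol.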